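When a nitrile sulfide adds across chloroacetylene, does it matter whether the chlorine-bearing carbon of the alkyne ends up bonded to carbon or to sulfur? The starting structures are `COCc1ccc([C:4]#[N+:8][S-:3])cc1` and `Cl[C:7]#[CH:1]`. The nitrile sulfide is a benzene ring with a methoxymethyl group on one ring carbon and, on the para carbon, the chain C4, N8, S3. C4 and N8 are joined by a triple bond, N8 has a formal positive charge and S3 a formal negative charge. In the alkyne, C7 bears the chlorine, C1 bears the hydrogen, and a triple bond joins the two. The two ends of the chain, C4 and S3, are the atoms that take up the alkyne, and there are two ways of pairing them with its carbons.

The substituted carbon at carbon path is written `COCc1ccc([C:4]#[N+:8][S-:3])cc1.Cl[C:7]#[CH:1]>>COCc1ccc(-[c:4]2[n:8][s:3][cH:1][c:7]2Cl)cc1`. Here C4-C7 forms and S3-C1 forms. The substituted carbon at sulfur path is written `COCc1ccc([C:4]#[N+:8][S-:3])cc1.Cl[C:7]#[CH:1]>>COCc1ccc(-[c:4]2[n:8][s:3][c:7](Cl)[cH:1]2)cc1`. Here the pairing is crossed: C4-C1 forms and S3-C7 forms. Each path makes two new bonds. C4-N8 and C7-C1 are triple bonds on the reactant side and ring bonds on the product side of both paths. Each product holds a five-membered ring. The two products are isomers: in `COCc1ccc(-[c:4]2[n:8][s:3][cH:1][c:7]2Cl)cc1` the chlorine stands on C7, bonded to C4, and in `COCc1ccc(-[c:4]2[cH:1][c:7](Cl)[s:3][n:8]2)cc1` it stands on C7, bonded to S3.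

Several things are open here. How high is the barrier on each path? Can the two paths be told apart by that barrier? Do the two new bonds of a path come along evenly at its transition state, and is that the same on both paths? What charge do the two alkyne carbons carry there?

The level is ωB97M-V/def2-TZVP//B3LYP-D3(BJ)/def2-SVP in the gas phase and the energies are given in electronic energy, unless something else is named; a barrier is counted from the separated molecules. Following both paths to their transition states, the calculation finds that the barrier in electronic energy above the separated molecules at ωB97M-V/def2-TZVP//B3LYP-D3(BJ)/def2-SVP in the gas phase on the substituted carbon at carbon path, 12.3 kcal/mol, and that on the substituted carbon at sulfur path, 12.3 kcal/mol, are about the same. Put as one gap, the barrier in electronic energy above the separated molecules at ωB97M-V/def2-TZVP//B3LYP-D3(BJ)/def2-SVP in the gas phase of the substituted carbon at sulfur path and that of the substituted carbon at carbon path lie 0.0 kcal/mol apart, which counts as about the same. For the choice between the two, the substituted carbon at carbon path and the substituted carbon at sulfur path lie too close to name a winner. Turning from the barriers to the ends of the paths, the reaction energy in electronic energy between the separate, relaxed molecules of the two sides at ωB97M-V/def2-TZVP//B3LYP-D3(BJ)/def2-SVP in the gas phase on the substituted carbon at carbon path, -90.2 kcal/mol, and that on the substituted carbon at sulfur path, -90.3 kcal/mol, are about the same.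

The question now moves inside the two transition states. The charges are IAO charges and the bond orders are of Wiberg's kind, in the IAO basis, at B3LYP-D3(BJ)/def2-SVP. As for their place on the way from reactants to products, the transition state is early in both paths. For the forming bonds as a group and the two ends of the chain, the two paths are about the same in the mean share of their change in bond order that the two forming bonds have made, the charge on C4 and the charge on S3, all at the transition state.

What remains is the balance between the two new bonds of each path, and the alkyne carbons. Taking the paths one by one, S3-C1 and C4-C7 are about equally far along at the transition state of the substituted carbon at carbon path, and C4-C1 and S3-C7 are about equally far along at the transition state of the substituted carbon at sulfur path. Expressed as one number per path, the synchronicity at the transition state of the substituted carbon at carbon path, 0.91, is smaller than that at the transition state of the substituted carbon at sulfur path, 1.00.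

The alkyne carbons swap partners between the paths, and their charges can be read side by side. At the atom bonding to C4, the computed structures show a charge of -0.16 e on C7 at the transition state of the substituted carbon at carbon path and a charge of -0.27 e on C1 at the transition state of the substituted carbon at sulfur path. At the atom bonding to S3, they show a charge of -0.22 e on C1 at the transition state of the substituted carbon at carbon path and a charge of -0.10 e on C7 at the transition state of the substituted carbon at sulfur path.

A closing look goes to the barriers at the level of the geometries, where the barrier in electronic energy above the separated molecules at B3LYP-D3(BJ)/def2-SVP in the gas phase on the substituted carbon at carbon path, 8.5 kcal/mol, and that on the substituted carbon at sulfur path, 8.6 kcal/mol, are about the same.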